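Drawn as `C=[CH:3][N:4](N)/[C:8](C)=[N:2]/C>>C=[CH:3][N:2](C)/[C:8](C)=[N:4]/N`, the reactant has a vinyl group, attached through C3, and an amino group on N4, a methyl group on N2, and a further methyl group on C8, the carbon that links the two reacting nitrogens. The steps classed with this one are steps that start from one molecule, taken from a public data set and computed anew; they share one pattern of bonds with it: a carbon-nitrogen bond forms, a carbon-nitrogen bond breaks, a carbon-nitrogen single bond becomes a double bond and a carbon-nitrogen double bond becomes a single bond. Membership goes by the changing bonds and by which of them share an atom, not by what else the molecule bears; the largest member has 9 non-hydrogen atoms. The reactant is one open-chain molecule of eight non-hydrogen atoms, with no ring as drawn. N4 has three bonds to non-hydrogen atoms: to C3, to C8 and to the amino nitrogen. N2 has a double bond to C8 and a single bond to its methyl carbon. C3 has a double bond to the methylene end of the vinyl group. Along the chain, C3 and N2 are linked through N4 and C8, and no bond joins them directly. In this step C3-N2 forms and N4-C3 breaks, while N4-C8 rises to a double bond and C8-N2 drops to a single bond. At the saddle point C3, N4, C8 and N2 form a ring of four atoms. In the product N2 bears the vinyl group beside its methyl group, and N4 bears the amino group as its one substituent besides C8. Measured from the minimum at the reactant end of the path, the two barriers share one level, B3LYP-D3(BJ)/def2-SVP in the gas phase, which also gave geometries and harmonic frequencies; in this class one molecule passes through the saddle point. A barrier with zero-point energy is the electronic barrier plus the change in the energy that vibrations retain at absolute zero. The electronic barrier of this step, 54.7 kcal/mol, becomes 52.5 kcal/mol with zero-point energy: the correction amounts to -2.2 kcal/mol. Counted over 76 of the class's steps, the correction has a median of -2.2 kcal/mol; the middle four fifths reach from -3.1 kcal/mol to -1.5 kcal/mol; the step told here lies inside that range. An estimate for a further step of the class: its electronic barrier with 2.2 kcal/mol taken off, give or take 0.9 kcal/mol; at least four counted steps in five bear that out. Here: 54.7 kcal/mol less 2.2 kcal/mol leaves 52.5 kcal/mol, against 52.5 kcal/mol computed: 0.0 kcal/mol apart, inside the margin.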